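Let us start with what the forecaster could see. It had the structures, the bonds that change, the level and the medium, and it had no number from the calculation. On the board we draw what it saw: `CC(=O)C[S:6][O:8][CH2:1][C:7]#[CH:2]>>CC(=O)C[S@:6]([CH:2]=[C:7]=[CH2:1])=[O:8]`. The step drawn here, read from left to right, is a [2,3]-sigmatropic rearrangement of a propargylic sulfenate to an allenyl sulfoxide.

Let us read the left side along its chain. S6 is bonded to O8, O8 to C1, C1 to C7, and C7 carries the triple bond to C2. The chain with the carbonyl group stays attached to S6 on both sides. On the right side S6 is bonded to C2, O8 is doubly bonded to S6, and C2, C7 and C1 make up the allene. So C2-S6 forms and C1-O8 breaks, and S6, O8, C1, C7 and C2 are the five atoms of the ring at the transition state.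

The forecaster reasoned that the weak oxygen-sulfur linkage should give way to the sulfur-oxygen double bond of a sulfoxide with a good release of energy. It concluded that such a step should have a low barrier and an early transition state that resembles the reactant. The large and polarizable lone pair on sulfur should let the bond to C2 begin at long range. The forecaster expected C2-S6 to be still very long at the transition state, and it expected C1-O8 to be stretched only moderately. It argued that the barrier should stay low because the alkyne terminus should be a good acceptor for the soft sulfur. It expected the allene to be reached without much distortion of the propargyl unit.

Now we turn to the calculation. What sort of point does it locate between the two sides? The saddle point has a single imaginary frequency of 304i cm-1. Along the path the bonds change in one stage. Let us look at the motion in that mode: C2-S6 makes up 37% of the stretching of the two forming and breaking bonds in the imaginary mode, and C1-O8 makes up 63% of the stretching of the two forming and breaking bonds in the imaginary mode.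

How high is the climb? We fix our terms for the energies: the level is B3LYP-D3(BJ)/def2-TZVP//B3LYP-D3(BJ)/def2-SVP in the gas phase and the energies are given in electronic energy, unless something else is named; a barrier is counted from the reactant at its lowest located minimum. For the step as a whole the calculation has a reaction energy in electronic energy between the separate, relaxed molecules of the two sides at B3LYP-D3(BJ)/def2-TZVP//B3LYP-D3(BJ)/def2-SVP in the gas phase that comes to -8.2 kcal/mol. Keeping the structures of the saddle point and of the minima on both sides as B3LYP-D3(BJ)/def2-SVP gave them, the barrier in electronic energy above the reactant at its lowest located minimum in the gas phase is 22.6 kcal/mol at B3LYP-D3(BJ)/def2-SVP, 18.0 kcal/mol at PBE0-D3(BJ)/def2-TZVP, 24.1 kcal/mol at ωB97M-V/def2-TZVP, 23.8 kcal/mol at ωB97X-D/def2-TZVP and 17.1 kcal/mol at B3LYP-D3(BJ)/def2-TZVP. The blind forecast of 14.0 kcal/mol for the barrier in electronic energy above the reactant at its lowest located minimum at B3LYP-D3(BJ)/def2-TZVP//B3LYP-D3(BJ)/def2-SVP in the gas phase came out 3.1 kcal/mol too low.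

What does a surrounding medium do to that climb? We try two continuum media. Going from the gas phase to the SMD (solvation model based on density) continuum model of toluene at B3LYP-D3(BJ)/def2-SVP, in electronic energy, moves the barrier, counted from the reactant at its lowest located minimum, by 0.2 kcal/mol, which counts as about the same. Going from the gas phase to the SMD (solvation model based on density) continuum model of acetonitrile at B3LYP-D3(BJ)/def2-SVP, in electronic energy, moves the barrier, counted from the reactant at its lowest located minimum, by 0.4 kcal/mol, which counts as about the same.

Back to the geometry, and to the two bonds on the board. For the carbon-oxygen bond we have C1-O8 measuring 1.43 Å at the reactant end of the path and C1-O8 measuring 1.92 Å at the transition state. The forecast of 1.95 Å for C1-O8 came out 0.03 Å too long, which counts as a hit. For the new sulfur-carbon bond we have C2-S6 measuring 1.83 Å at the product end of the path and C2-S6 measuring 2.34 Å at the transition state. The forecast of 2.55 Å for C2-S6 came out 0.21 Å too long.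

What happens on the two atoms of the sulfur-oxygen bond? The charges are IAO charges and the bond orders are of Wiberg's kind, in the IAO basis, at B3LYP-D3(BJ)/def2-SVP. On sulfur we find a charge of 0.34 e on S6 at the reactant end of the path and a charge of 0.69 e on S6 at the transition state. On oxygen we find a charge of -0.49 e on O8 at the reactant end of the path and a charge of -0.65 e on O8 at the transition state.

How far have the bonds come at the saddle point? The two drawn changes appear as C2-S6 with a bond order of 0.38 and C1-O8 with a bond order of 0.46. The remaining bonds of the ring carry C7-C1 with a bond order of 1.42, O8-S6 with a bond order of 1.14 and C2-C7 with a bond order of 2.39. C2-S6 stands at 46% of its change in bond order, and C1-O8 stands at 52% of its change in bond order. The two forming and breaking bonds have made 49% of their change in bond order on average. The blind forecast that the transition state would be early does not hold: the saddle point is central.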